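What can be read off the drawing alone? The reactant `N=[C:5]=[CH:8][CH:9]1[O:7][CH:6]1[CH3:1]` holds an epoxide, a ring of three atoms made of C6, O7 and C9. C6 bears the methyl carbon C1. C9 bears the carbon C8, and C8 is joined by a double bond to C5, which carries a second double bond to a nitrogen with one hydrogen. In the product `[H]/N=[C:5](/[CH:8]=[CH:9]\[CH:6]=[O:7])[CH3:1]` the methyl carbon stands on C5, beside the imine nitrogen, and C6 has become the carbon of an aldehyde at the other end of an open chain.

Which bonds must change for that? C1-C5 forms. C1-C6 breaks and C9-O7 breaks, which opens the epoxide. C6-O7 rises to a double bond, C8-C9 rises to a double bond, and C5-C8 drops to a single bond. At the transition state the reacting atoms form a ring of six atoms.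

What would one expect with nothing but these drawings? The forecaster reasoned that release of the small ring should come first, so that the bond from C9 to O7 would stretch before the methyl group left C6. It thought that the methyl shift was the hard part and would have to wait for the ring opening. The forecaster concluded that the transition state should therefore be central and that the path would run in two recognisable stages. The forecaster judged such methyl shifts to be costly in themselves, and it expected a high barrier in spite of a product that it thought to be favourable.

Before any number is trusted, what do the numbers mean? For the energies, barriers are counted from the minimum at the reactant end of the path; unless something else is named they are given in electronic energy, in the gas phase, at B3LYP-D3(BJ)/def2-SVP. For the bonds, bond orders are Wiberg bond orders in the IAO basis.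

Where do the epoxide and the methyl group stand at a point near the reactant end of the path? In the calculation, 26% into the stretch of the path in which the bonds change, the electronic energy at B3LYP-D3(BJ)/def2-SVP in the gas phase stands at 34.3 kcal/mol above the minimum at the reactant end of the path; C1-C5 is 2.67 Å long (bond order 0.01), C1-C6 is 1.54 Å long (0.98), C9-O7 is 2.01 Å long (0.56). The next thing to look at is the methyl carbon between its two partners, C6 and C5, on the product side of the summit. There, 76% into that stretch the energy stands at 47.3 kcal/mol; C1-C5 is 2.10 Å long (bond order 0.61), C1-C6 is 2.12 Å long (0.24), C9-O7 is 2.32 Å long (0.08).

Which of the two breaking bonds goes first? On the sequence: the blind forecast that C9-O7 would change before C1-C6 along the path holds: along the path C1-C6 lags behind C9-O7. Does the path then divide into parts? The forecast that the path would run in two stages does not hold: along the path the bonds change in one stage.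

Where on this path does the summit lie? The computed path answers that the transition state comes at 59% of the stretch of the path in which the bonds change. As to its character, the blind forecast that the transition state would be central holds: judged by how far the bond changes have come, the transition state is central.

How high is the summit? The path itself has a barrier of 61.1 kcal/mol in electronic energy above the minimum at the reactant end of the path at B3LYP-D3(BJ)/def2-SVP in the gas phase. A second method on the same geometries yields a barrier of 68.7 kcal/mol in electronic energy above the minimum at the reactant end of the path at ωB97M-V/def2-TZVP//B3LYP-D3(BJ)/def2-SVP in the gas phase. For the height, the blind forecast of 40.0 kcal/mol for the barrier in electronic energy above the minimum at the reactant end of the path at B3LYP-D3(BJ)/def2-SVP in the gas phase was 21.1 kcal/mol too low.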